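Two bonds have to be made in `C1CC([C:9]([CH:7]=[C:5]=[O:10])=[O:8])C1.C[C:2]#[C:6]C>>C[c:2]1[o:8][c:9](C2CCC2)[cH:7][c:5](=[O:10])[c:6]1C`: O8-C2 and C5-C6. The step drawn here, read from left to right, is a [4+2] cycloaddition of an alpha-oxoketene with an alkyne to a 4H-pyran-4-one.

On the left stands a ketene whose terminal carbon C5 carries O10 and is doubly bonded to C7. C7 bears one hydrogen and is singly bonded to C9, a ketone carbon with O8 as its oxygen and a cyclobutyl ring as its other substituent. The second molecule is a symmetrical alkyne: C2 and C6 are joined by a triple bond, and each bears one methyl group. On the right stands a single molecule with a six-membered ring made up of O8, C2, C6, C5, C7 and C9, with O10 outside the ring as the carbonyl oxygen on C5. The reacting atoms of the ketene stand at the ends of the four-atom chain O8, C9, C7, C5; those of the alkyne are neighbours, and the ring closes from these four atoms and two. C2 is the alkyne carbon bonded to O8, and C6 the one bonded to C5. No pair of bonded atoms comes apart; the remaining changes are in bond type. O8-C9 drops to a single bond, C7-C5 drops to a single bond, and C9-C7 rises to a double bond. C2-C6 is a double bond in the ring.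

Both levels are run on one set of geometries, from B3LYP-D3(BJ)/def2-SVP; all energies are electronic energies in the gas phase; by reaction energy is meant the difference between the separate, relaxed molecules of the two sides. For this step the calculation gives a reaction energy of -61.6 kcal/mol at B3LYP-D3(BJ)/def2-SVP and of -53.4 kcal/mol at B3LYP-D3(BJ)/def2-TZVP: a shift of +8.2 kcal/mol. In this class, with 277 steps counted, the same change of level shifts the reaction energy by +7.7 kcal/mol in the median, by +7.0 kcal/mol to +8.8 kcal/mol in eight of ten; this step is among those counted and lies inside that span. On a further step of the class, add 7.7 kcal/mol to the value at B3LYP-D3(BJ)/def2-SVP, and the result estimates that step's reaction energy at B3LYP-D3(BJ)/def2-TZVP, usually to within 1.1 kcal/mol (how far that span reaches from its median); that margin is on the change of level alone. Applied to this step, the rule turns -61.6 kcal/mol into -53.9 kcal/mol (plus 7.7 kcal/mol), against -53.4 kcal/mol at B3LYP-D3(BJ)/def2-TZVP; the two values lie 0.5 kcal/mol apart, inside the margin.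

How often such an estimate holds was counted on some computed cases of the class; for further cases it may hold less often.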